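Which groups flank the reacting atoms? The drawing answers that: `C(C)(c1[c:7]c(OC[CH:5]=[CH2:3])c2c(OCC(C3CC[C@H](C)CC=32)(C)C)c1)(CCCCCC)C>>c1c2c(c3[c:7](c1C(CCCCCC)(C)C)[CH2:3][CH:5]CO3)C1C[C@@H](C)CCC=1C(CO2)(C)C`. C7 is the ring carbon that bears the radical, and its two ring neighbours carry the tertiary alkyl chain and the allyloxy oxygen. C5 is the inner alkene carbon, tied through a methylene to that oxygen, and C3 is the terminal alkene methylene. In the product, C3 and C7 are joined and the radical sits on C5. As drawn, the step is a closure of a six-membered ring by an aryl radical at an allyl group. C3-C7 forms, and C3-C5 becomes single.

What would one expect from the drawing alone? The forecaster reasoned that an aryl radical is very reactive and that trading an alkene pi bond for a carbon-carbon sigma bond is strongly exothermic. Such a transition state should be early, with a long forming bond. The forecaster thought the tether would have to stretch for the radical orbital to reach C3. The tertiary alkyl group beside C7 should add a small penalty. The forecaster argued that freezing the rotations of the allyl chain would add to the free energy barrier.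

How long is the forming bond at the transition state? The transition state shows C3-C7 measuring 2.31 Å at the transition state, and the product shows a C3-C7 length of 1.52 Å at the path's product end. The blind guess of 2.32 Å for C3-C7 at the transition state is 0.01 Å longer than the calculated value. And the alkene bond between C3 and C5? Its distances are a C3-C5 distance of 1.32 Å at the start of the path, a C3-C5 distance of 1.35 Å in the transition state and a C3-C5 distance of 1.49 Å at the path's product end.

Before any energy is quoted, one must know what it means: counting starts at the path's first minimum, in gas-phase free energy (298 K, 1 atm, low modes treated after Grimme). Behind both energies and geometries stands OrbMol v2, which is a neural network potential. How high is the climb? The calculation returns a barrier of 10.0 kcal/mol. The blind forecast of 9.5 kcal/mol for the barrier lies 0.5 kcal/mol under the calculated value. Where does the step finish? The product side comes with a reaction energy that comes to -28.1 kcal/mol between the path's two minima. The path was traced from one starting conformer. The potential imitates ωB97M-V/def2-TZVPD.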